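How high is the barrier when the radical carbon of this ring meets the alkene of the ester? The reaction as drawn is `N1([CH:3]SC(=N1)C(C)(C)C)C(CCS)=O.COC([CH:7]=[CH2:1])=O>>[CH:7]([CH2:1][C@@H:3]1SC(C(C)(C)C)=NN1C(=O)CCS)C(=O)OC`. The step is an addition of a carbon radical to an alkene that carries an acceptor group.

What has to be known before any energy is which atoms change partners, and what stands beside them. The substrate carries a five-membered ring of two carbons, two nitrogens and one sulfur. C3 is the ring carbon between sulfur and the acylated nitrogen, and it bears one hydrogen. The acyl chain on that nitrogen ends in a thiol, and a tert-butyl group sits on the other ring carbon. In the methyl acrylate, C1 is the methylene end and C7 bears the ester group. C3-C1 forms, nothing breaks, and C1-C7 drops to a single bond. In the product, the radical centre is C7, beside the ester group.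

How close are C3 and C1 in the transition structure, and what has happened to the alkene there? The reference is the acrylate double bond, with C1-C7 of length 1.33 Å at the reactant end of the path. The calculated transition state has C3-C1 measuring 2.14 Å in the transition state, with a C1-C7 separation of 1.37 Å at the transition state. Set beside these stand C3-C1 measuring 1.54 Å at the product end and C1-C7 measuring 1.48 Å at the end of the path.

Only the energies remain to be asked about. For these, the zero is the two partners' complex, in gas-phase free energy (298 K, 1 atm, low modes treated after Grimme). A neural network potential named OrbMol v2 yielded energies and structures. How high is the climb? The computation returns a barrier of 9.0 kcal/mol. And where does the step stop? The balance of the step is a reaction energy of -10.4 kcal/mol from start to end of the path. One conformer and arrangement of the partners was followed, and a lower one may exist. The potential imitates ωB97M-V/def2-TZVPD.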